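How do I read this step from its structures, and what barrier do I put on it?

Take the reaction as drawn, `Clc1ccc[n:1]c1.FC(F)(F)[C:8](=[O:7])[O:2][OH:6]>>Clc1ccc[n+:1]([O-:6])c1.FC(F)(F)[C:8]([OH:7])=[O:2]`, and look at what sits on the reacting atoms. As drawn, from left to right, this step is an oxidation of a pyridine at nitrogen to its N-oxide by a peracid.

On the left, `Clc1ccc[n:1]c1` is a six-membered ring with one nitrogen, N1, which carries no substituent. Its two neighbours are ring carbons that each bear a hydrogen, and the chlorine stands on the ring carbon next to one of those neighbours, one atom removed from N1. The partner, `[O:7]=[C:8]([O:2][OH:6])C(F)(F)F`, is a short chain. C8 carries the trifluoromethyl group, a double bond to O7 and a single bond to O2. O2 is joined to O6, and O6 bears H6, the one hydrogen of that molecule.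

Between the two sides, N1-O6 forms and O6-O2 breaks. O6-H6 breaks and H6-O7 forms. C8-O7 drops to a single bond, and O2-C8 rises to a double bond.

The ring product, `[O-:6][n+:1]1cccc(Cl)c1`, has a formal plus charge on N1 and a formal minus charge on O6, which now bears no hydrogen. The other product, `[O:2]=[C:8]([OH:7])C(F)(F)F`, is a carboxylic acid whose hydroxyl oxygen is O7.

In this class two molecules meet at the saddle point; level, geometries and harmonic frequencies: B3LYP-D3(BJ)/def2-SVP; ideal gases, 298.15 K, 1 atm each; barriers count from the separated molecules. From electronic to Gibbs free energy a barrier adds three changes: zero-point energy, thermal enthalpy, and entropy times minus the temperature. This step's barrier goes from 5.8 kcal/mol in electronic energy to 14.6 kcal/mol in free energy: by +8.8 kcal/mol. The entropy term alone comes to +8.8 kcal/mol: at the saddle point two molecules move as one unit, and free motion has turned into vibration. Four in five corrections among 58 counted steps of this class fall between +9.7 kcal/mol and +12.4 kcal/mol; the median is +10.2 kcal/mol; the step told here lies under that range. On a further step of the class add 10.2 kcal/mol to the electronic barrier and keep a margin of 2.2 kcal/mol: that held in at least four of five counted steps. Applied here the rule yields 16.0 kcal/mol, the calculation 14.6 kcal/mol; that leaves 1.4 kcal/mol, which is inside the margin; the margin is the greater distance from the median to an end of the range, so a step past the end nearer the median may still fall inside it.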